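The fluoro member: `C[C:8]1=[C:3](C)[C@H:7](F)[C:1]1=O>>C[C:8](/[C:3](C)=[CH:7]\F)=[C:1]=O`. The trifluoromethyl member: `C[C:8]1=[C:3](C)[C@@H:7](C(F)(F)F)[C:1]1=O>>C[C:8](/[C:3](C)=[CH:7]\C(F)(F)F)=[C:1]=O`. The two reactions shown share their class: either one, taken from left to right as drawn, is an electrocyclic ring opening of a cyclobutenone to a vinylketene.

The single change between the two is the group on C7: a fluorine atom in the fluoro member, a trifluoromethyl group in the trifluoromethyl member. On the left-hand side of each reaction stands a cyclobutenone, a four-membered ring of C1, C8, C3 and C7. C1 carries the carbonyl oxygen, C8 and C3 are joined by the ring double bond and each bears a methyl group, and C7 carries a hydrogen atom and the group that varies. On the right-hand side of each stands an open-chain vinylketene. The same bonds change in both members. C1-C7 breaks, so the ring is gone. C1-C8 rises to a double bond, and this gives the ketene unit, with C1 double-bonded to both C8 and the oxygen. C3-C7 rises to a double bond, the alkene of the product. C8-C3 drops to a single bond, which links the ketene unit to that alkene. The group that varies stands directly on C7 on both sides. On the left-hand side, C7 is one end of the breaking bond C1-C7. On the right-hand side, C7 is the alkene carbon at the end of the chain.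

Lower means more negative or less positive, and a lower member is named only where the two differ by more than 1.0 kcal/mol; the same structures, those optimised at B3LYP-D3(BJ)/def2-SVP, are used at both levels; for both members the reaction energy is taken between the reactant and the product, each at its lowest located minimum, right-hand side less left-hand side; neither the kind of energy nor the medium changes: each number is an electronic reaction energy in the gas phase. At B3LYP-D3(BJ)/def2-SVP the reaction energy of the fluoro member is 2.5 kcal/mol and that of the trifluoromethyl member 6.3 kcal/mol; the two differ by 3.8 kcal/mol, with the fluoro member the lower. The fluoro member's reaction energy at B3LYP-D3(BJ)/def2-TZVP amounts to 2.1 kcal/mol, the trifluoromethyl member's to 3.8 kcal/mol, so that the fluoro member lies 1.7 kcal/mol lower. Run the trifluoromethyl member's reaction forwards and the fluoro member's backwards, on paper: the energy of that exchange is the trifluoromethyl member's reaction energy less the fluoro member's. Between B3LYP-D3(BJ)/def2-SVP and B3LYP-D3(BJ)/def2-TZVP the shifts in reaction energy are -0.4 kcal/mol for the fluoro member, -2.5 kcal/mol for the trifluoromethyl member; with its sign, the difference is +3.8 kcal/mol before and +1.7 kcal/mol after the change, 2.1 kcal/mol apart. From 307 reactions of this class 350 pairs were formed and counted: one reaction energy shifts by 1.9 kcal/mol and a pair's difference by 0.7 kcal/mol (median sizes); in eight pairs out of ten the difference changes by 1.4 kcal/mol at most; of 259 pairs with a lower member at B3LYP-D3(BJ)/def2-SVP, that member is still the lower at B3LYP-D3(BJ)/def2-TZVP in 220, the other one in none, and the call is too close in 39; this pair is part of that count. If a further pair from the class is to be judged, carry the difference at B3LYP-D3(BJ)/def2-SVP over unchanged; eight times out of ten the difference at B3LYP-D3(BJ)/def2-TZVP lies within 1.4 kcal/mol of that; the lower member stays the lower in 220 of 259 pairs that can be ranked; for a single reaction energy the median shift is 1.9 kcal/mol, two times the difference's 0.7 kcal/mol or more; whether either level is right in itself, these counts do not say. Held against that rule, this pair's difference changes by 2.1 kcal/mol, outside the rule's 1.4 kcal/mol; at B3LYP-D3(BJ)/def2-SVP as at B3LYP-D3(BJ)/def2-TZVP, the lower reaction energy belongs to the fluoro member.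

How often such an estimate holds was counted on some computed cases of the class; for further cases it may hold less often.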